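What has to be made and broken in the step `CC(=O)[N-:6][N+:4](C)=[CH2:9].CO[CH:7]=[CH2:8]>>CO[C@@H:7]1[CH2:9][N:4](C)[N:6](C(C)=O)[CH2:8]1`, and what stands at the reacting atoms on each side? As drawn, from left to right, this step is a 1,3-dipolar cycloaddition of an azomethine imine to an alkene.

Two bonds have to be made, C9-C7 and N6-C8. Gone on the product side are two double bonds: C9-N4 drops to a single bond, and C7-C8 drops to a single bond. The left side holds two molecules. The dipole `[CH2:9]=[N+:4](C)[N-:6]C(C)=O` is an open chain of C9, N4 and N6, with a positive formal charge on N4 and a negative one on N6. C9 is a methylene end, double-bonded to N4. N4 also carries a methyl group, and N6 carries an acetyl group through its carbonyl carbon. The partner `[CH2:8]=[CH:7]OC` is methyl vinyl ether: C7 carries a methoxy group through its oxygen, along with one hydrogen, and C8 is a methylene end. The right side holds one molecule, `CO[C@@H:7]1[CH2:9][N:4](C)[N:6](C(C)=O)[CH2:8]1`, which has no formal charges. It is a saturated five-membered ring in which N4 is bonded to C9 and N6, N6 to C8, C8 to C7, and C7 to C9. C7 is a stereocentre there, drawn with one configuration.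

All energies are electronic energies in the gas phase; one set of geometries, optimised at B3LYP-D3(BJ)/def2-SVP, serves both levels; reaction energies are differences between the separate, relaxed molecules of the two sides. This step's reaction energy is -41.9 kcal/mol at M06-2X/def2-TZVP and -44.6 kcal/mol at ωB97M-V/def2-TZVP: a shift of -2.7 kcal/mol. For this class (238 counted steps), the same change of level shifts the reaction energy by -2.9 kcal/mol in the median, by -3.4 kcal/mol to -2.3 kcal/mol in eight of ten; among those counted, this step lies inside that span. On a further step of the class, the reaction energy at ωB97M-V/def2-TZVP is estimated as the one at M06-2X/def2-TZVP less 2.9 kcal/mol, usually to within 0.6 kcal/mol (how far that span reaches from its median); it is the shift's spread that the margin measures: how near either level comes to the true value is another matter. Worked on this step, -41.9 kcal/mol less 2.9 kcal/mol makes -44.8 kcal/mol, against -44.6 kcal/mol at ωB97M-V/def2-TZVP; the difference, 0.2 kcal/mol, is inside the margin.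

How often such an estimate holds was counted on some computed cases of the class; for further cases it may hold less often.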